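In `CC(C)[C:8](C)=[C:9]=O.FC(F)C[CH:7]=[O:4]>>CC(C)[C@:8]1(C)[C:9](=O)[O:4][C@H:7]1CC(F)F` the bonds to be made are C8-C7 and C9-O4. Nothing has to be broken outright: C8-C9 drops to a single bond, and C7-O4 drops to a single bond. Those are all four changes, and all four belong to this one step. The ketene `C[C:8](=[C:9]=O)C(C)C` has C9 as its central carbon, double-bonded on one side to C8 and on the other to its own oxygen. C8 carries a methyl group, an isopropyl group and no hydrogen. The aldehyde `[O:4]=[CH:7]CC(F)F` has C7 double-bonded to O4, and C7 also carries its hydrogen and a methylene group that leads on to a difluoromethyl end. Which end of one partner meets which end of the other? The labels settle it: the aldehyde carbon C7 joins C8, and the aldehyde oxygen O4 joins C9. The product `CC(C)[C@:8]1(C)[C:9](=O)[O:4][C@H:7]1CC(F)F` is a beta-lactone, a four-membered ring. Walk round it and you meet C8, C9, O4 and C7, then C8 again. C9 is now the lactone carbonyl carbon: it keeps its own oxygen on a double bond and has O4 as the ring oxygen. O4, once the aldehyde oxygen, now has two single bonds, to C7 and to C9. C7 keeps its hydrogen and its side chain and now has four single bonds. C8 ends up with four carbon neighbours: the methyl carbon, the central isopropyl carbon, C9 and C7. This is a plain addition: no atom leaves, no hydrogen moves, and every atom of both reactants ends up in the lactone. The methyl, isopropyl and difluoromethyl groups stay as they are. C7 and C8 are the two stereocentres of the product, and the drawing fixes both.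

Energies are electronic, at B3LYP-D3(BJ)/def2-SVP; the barrier is counted from the complex of the two partners; each number in a solvent rests on single points at the gas-phase geometries and is set against the gas phase; 0.5 kcal/mol or less counts as about the same. The calculation gives this step a barrier of 26.3 kcal/mol in the gas phase. Acetonitrile lowers the barrier by 0.1 kcal/mol in the conductor-like model and raises it by 0.3 kcal/mol in SMD: both count as about the same as in the gas phase. Toluene leaves the barrier unchanged to the tenth of a kcal/mol in the conductor-like model and raises it by 0.5 kcal/mol in SMD: both count as about the same as in the gas phase. Between the two solvents in the conductor-like model the barrier differs by 0.1 kcal/mol, which counts as about the same. The charges are IAO charges. The labelled atoms are C7 and O4 of the aldehyde and C8 and C9 of the ketene, and at them C8-C7 and C9-O4 form while C8-C9 and C7-O4 drop to single bonds. The labelled atoms bear about as much charge, whatever its sign, at the transition state as at the reactant end of the path. Of every 100 steps computed alike whose labelled atoms bear about as much charge, signs aside, at the transition state, acetonitrile in the conductor-like model lowers the barrier in 54, leaves it about the same in 33 and raises it in 13: this step is one of the 33 with about the same barrier; in SMD acetonitrile leaves this step's barrier about the same.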